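Here is the drawing on our board: `c1cc2-c3ccccc3N([C:1](=[O:3])[O:4][C:5]([CH3:9])(C)C)[C@H](c3c2c(n1)[nH]c3)c1ccncc1>>C[C:5](C)=[CH2:9].n1ccc2c3c1[nH]cc3[C@H](c1ccncc1)N([C:1](=[O:4])[OH:3])c1ccccc1-2`. The forecaster thought of one concerted cyclic act, in which O3 would reach back for H9 on C9 while C5-O4 would break. In kind, the step is a loss of isobutene from a tert-butyl carbamate.

Let us read the drawing ourselves. O4 links C5 to the carbonyl carbon C1, O3 is the carbonyl oxygen, and H9 sits on the methyl carbon C9. Between the two sides O3-H9 forms, and C5-O4 and C9-H9 break.

The forecaster reasoned that the tertiary carbon C5 could carry positive charge well, so that heterolysis of C5-O4 should run ahead of the proton transfer. The forecaster pictured the transition state as a tert-butyl cation paired with a carbamate anion. The forecaster expected C5-O4 to be stretched well beyond a normal single bond. It expected the proton to be roughly in flight, somewhat closer to C9 than to O3.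

For the barrier, the forecaster thought that the nitrogen on C1 would donate into the carbonyl and make O3 more basic. It expected this to lower the barrier a little. It also reasoned that the aryl ring would share the nitrogen lone pair and weaken that donation. The forecaster argued that in the gas phase nothing would stabilise the charge separation, and it expected this to keep the barrier up. It judged that the cyclic transition state would cost little entropy, and it expected the free energy barrier to sit close to the enthalpy barrier.

Now we turn to the calculation. The coordinates and energies were taken from the neural network potential OrbMol v2. The potential was built to copy ωB97M-V/def2-TZVPD. A small network taught on like steps at the potential's target DFT level adjusted the electronic energies and left the geometries unchanged. Barriers count from the minimum at the start of the path, as gas-phase free energy (Grimme's treatment of low modes, 298 K, 1 atm).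

The step faces a 36.8 kcal/mol barrier. The blind guess of 36.0 kcal/mol for the barrier lay 0.8 kcal/mol too low. The balance of the step is an energy of reaction of 9.2 kcal/mol, from one end of the path to the other, the products staying together as one complex. The barrier comes from one initial conformer.

Let us take the bonds at the saddle point one by one. Bond orders are of Wiberg's kind, by GFN2-xTB. Around the carbonyl carbon and the alkene carbons, we write down a bond order of 1.33 for C1-O3 in the transition structure, a bond order of 1.43 for O4-C1 and a bond order of 1.36 for C5-C9. The bonds on our drawn list carry a bond order of 0.22 for C5-O4, a bond order of 0.53 for C9-H9 and a bond order of 0.29 for O3-H9.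

We add the distances to the board, with the methyl hydrogen on C9 as our opening entry. There we have C9-H9 at 1.09 Å at the path's reactant end, and beside it a C9-H9 distance of 1.26 Å at the transition state.

The bond to O4 comes next. We note C5-O4 at 1.46 Å in the path's first minimum, and beside it a C5-O4 distance of 2.17 Å in the transition state. The guess of 2.45 Å for C5-O4 ended up 0.28 Å too long.

That leaves the new bond to O3. The product carries O3-H9 measuring 0.98 Å at the path's product end, and the saddle point carries O3-H9 measuring 1.38 Å in the transition structure. The guess of 1.35 Å for O3-H9 lay 0.03 Å too short. The thermal terms come from the uncorrected potential.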